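Which bonds have to be made here, and which broken? Read them off the drawing: `[cH:6]1[cH:2][cH:7][n:10][n:5][cH:9]1.CN(C)C(=O)[CH:11]=[CH2:1]>>CN(C)C(=O)[C@@H:11]1[C@@H:9]2[CH:6]=[CH:2][C@@H:7]([N:10]=[N:5]2)[CH2:1]1`. As drawn, from left to right, this step is a Diels-Alder reaction of an azine with an alkene. On the left you have two molecules. One is pyridazine, `[cH:6]1[cH:2][cH:7][n:10][n:5][cH:9]1`, an aromatic six-membered ring with two neighbouring nitrogens, N10 and N5, and four ring carbons. The other is `[CH2:1]=[CH:11]C(=O)N(C)C`, an alkene with its double bond at C1-C11 and a dimethylamide group on C11. What is new on the right? Two bonds form, C7-C1 and C9-C11, and they tie ring carbons C7 and C9 to the two ends of the alkene. And what is gone? No pair of atoms parts company; you lose double-bond links. C1-C11 drops to a single bond. In the ring, C7-N10, N5-C9, C2-C7 and C6-C9 each drop to a single bond, while N10-N5 and C6-C2 each rise to a double bond. What sits at the reacting atoms? C7 and C9 each carry one hydrogen and a nitrogen neighbour, N10 on C7 and N5 on C9. C1 is a methylene end, and C11 carries one hydrogen and the dimethylamide group. The product, `CN(C)C(=O)[C@H:11]1[CH2:1][C@H:7]2[CH:2]=[CH:6][C@@H:9]1[N:5]=[N:10]2`, is bicyclic: C7 and C9 are its bridgeheads, linked by three two-atom bridges, C2 with C6, N10 with N5, and C1 with C11. One set of geometries, optimised at B3LYP-D3(BJ)/def2-SVP, serves both levels; reaction energies are differences between the separate, relaxed molecules of the two sides; all energies are electronic energies in the gas phase. At B3LYP-D3(BJ)/def2-SVP this step's reaction energy is -9.7 kcal/mol; at B3LYP-D3(BJ)/def2-TZVP it is -3.9 kcal/mol; that is a shift of +5.8 kcal/mol. Over 586 counted steps of this class, the median shift is +6.0 kcal/mol and eight of ten fall between +5.1 kcal/mol and +7.5 kcal/mol; this step is among those counted and lies inside that span. On a further step of the class, the class's rule gives its reaction energy at B3LYP-D3(BJ)/def2-TZVP as the one at B3LYP-D3(BJ)/def2-SVP plus 6.0 kcal/mol, give or take 1.5 kcal/mol, as far as that span reaches from the median; the margin tells how well the one level can stand in for the other in this class, not how accurate either is. On this step: -9.7 kcal/mol plus 6.0 kcal/mol gives -3.7 kcal/mol, against -3.9 kcal/mol at B3LYP-D3(BJ)/def2-TZVP; the difference, 0.2 kcal/mol, is inside the margin. B3LYP-D3(BJ)/def2-TZVP puts this step's reaction energy too high: on the same geometries ωB97M-V/def2-TZVP gives -13.8 kcal/mol.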